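`[H]/N=C(C)/[N+:5](C)=[C-:9]/[H].[CH4:3]`

Bonds made and broken in this step: C9-H3 forms, C9-C3 forms, C3-H3 breaks. That is the whole bookkeeping for `[H]/N=C(C)/[N+:5](C)=[C-:9]/[H].[CH4:3]>>[H]/N=C(\C)[N:5](C)[CH2:9][CH3:3]`.

Reading the structures. In `[H]/N=C(C)/[N+:5](C)=[C-:9]/[H]` the carbon C9 carries one hydrogen and a formal negative charge, and it is drawn with a double bond to N5, which carries the formal positive charge, a methyl group and the amidine carbon. The partner is methane, `[CH4:3]`. In the product `[H]/N=C(\C)[N:5](C)[CH2:9][CH3:3]` both charges are gone, C9 holds the former H3 and the methyl carbon C3, and N5 ends up with an ethyl group. C9-N5 drops to a single bond. So C9 goes into one carbon-hydrogen bond of methane, and at the saddle point the reacting atoms C9, C3 and H3 form a ring of three atoms.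

The saddle point and the minima on both sides were optimised at B3LYP-D3(BJ)/def2-SVP in the gas phase; the remaining levels are single points on those geometries. Convention for these notes: energies are given in electronic energy at B3LYP-D3(BJ)/def2-SVP in the gas phase, unless something else is named, and a barrier is counted from the separated molecules.

Questions for myself. How far does the barrier move when the level changes? Which way does each change go? What does the dispersion term do here?

Shifts come ahead of the absolute values. Staying with the starting level and looking only at its dispersion part: at B3LYP-D3(BJ)/def2-SVP, in electronic energy, the D3(BJ) dispersion term lowers the barrier, counted from the separated molecules, by 3.7 kcal/mol. Next level: going from B3LYP-D3(BJ)/def2-SVP to M06-2X/def2-TZVP//B3LYP-D3(BJ)/def2-SVP, in electronic energy in the gas phase, raises the barrier, counted from the separated molecules, by 7.2 kcal/mol. Then the remaining one: going from B3LYP-D3(BJ)/def2-SVP to ωB97M-V/def2-TZVP//B3LYP-D3(BJ)/def2-SVP, in electronic energy in the gas phase, raises the barrier, counted from the separated molecules, by 8.2 kcal/mol.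

Now the barriers themselves, all for the same methane insertion. The calculation gives a barrier of 19.3 kcal/mol in electronic energy above the separated molecules at B3LYP-D3(BJ)/def2-SVP in the gas phase. With the dispersion term left off it gives a barrier of 23.0 kcal/mol in electronic energy above the separated molecules at B3LYP/def2-SVP//B3LYP-D3(BJ)/def2-SVP in the gas phase. The next single point gives a barrier of 26.5 kcal/mol in electronic energy above the separated molecules at M06-2X/def2-TZVP//B3LYP-D3(BJ)/def2-SVP in the gas phase. The remaining single point gives a barrier of 27.5 kcal/mol in electronic energy above the separated molecules at ωB97M-V/def2-TZVP//B3LYP-D3(BJ)/def2-SVP in the gas phase.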